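In the step `[Au+:1]<-1(<-[P:2](C(C)C)(C(C)C)C(C)C)<-[C:6](#[C:7]1C)c1c([NH2:4])c(cc(OC)c1)C1=[N:3]N(CC1)C(=O)CC>>[Au:1]([C:6]1c2cc(OC)cc(C3CCN([N:3]=3)C(CC)=O)c2[NH2+:4][C:7]=1C)<-[P:2](C(C)C)(C(C)C)C(C)C`, as drawn, C7-N4 forms, and Au1-C7 breaks. What happens here is the attack of an ortho heteroatom on an aryl alkyne bound to gold. At the start, gold Au1 holds the alkyne C6-C7 side-on; C6 sits on a benzene ring and C7 carries a methyl group. The source of the structures and energies is OrbMol v2 (a neural network potential). The ligands of Au1 at the start include triisopropylphosphine. The ring carbon next to the one bearing C6 carries the amino nitrogen N4, which holds H4. The following ring carbon bears a five-membered ring that contains the imine nitrogen N3, and the nitrogen bonded to N3 carries a propanoyl group. A methoxy group completes the benzene ring. The new bond builds a five-membered ring from N4, C7, C6 and two benzene carbons, while gold stays on C6 and N4 keeps both of its hydrogens. The complex is a cation with one charge, treated without a counterion.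

The drawing leaves several questions open. How far has N4 travelled toward C7 in the transition state, and how much of the hold of Au1 on C7 remains there? C7-N4 is 2.32 Å at the saddle and 1.50 Å in the product form. Au1-C7 passes from 2.31 Å through 2.71 Å at the saddle point to 3.07 Å. How does gold settle on C6, and what becomes of the alkyne? Au1-C6 runs from 2.31 Å in the reactant form to 2.11 Å at the transition state and to 2.07 Å in the product form, and C6-C7 is 1.22 Å in the reactant form, 1.26 Å in the transition structure and 1.34 Å in the product form. The angle Au1-C6-C7 is 74° in the reactant form, 104° in the transition structure and 128° in the product form. What shape does gold take between P2 and C6? The angle P2-Au1-C6 is 175° at the transition state and 179° in the product form, and Au1-P2 measures 2.31 Å at the transition state, against 2.30 Å in the reactant form and 2.32 Å in the product form. Does the contact between H4 and N3 last to the end of the step? The contact H4···N3 is 2.0 Å in the reactant form, 2.0 Å in the transition structure and 2.5 Å in the product form.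

How steep is the climb to the transition state, and where does the step end? OrbMol v2 was fitted to ωB97M-V/def2-TZVPD; a small network trained at this level on like steps corrected the electronic energies. Zero-point energy is left out of the electronic energies. The scale is gas-phase electronic energy, from the starting form, where nothing else is named. The path crosses a barrier of 16.0 kcal/mol in electronic energy. The path was traced from a single initial conformer. The step ends 10.9 kcal/mol below its start in electronic energy, which leaves a return barrier of 26.9 kcal/mol in electronic energy. Thermal terms stem from the uncorrected potential. The step requires 15.9 kcal/mol as the free energy of activation at 298 K and one atmosphere (Grimme's treatment of low modes), and in free energy at 298 K, the end minus the start is -7.5 kcal/mol.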